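On seeing the two structures, the forecaster reasoned that the ester group would lower the orbitals of the azide.

The step in question is `COC(=O)[N:7]=[N+:2]=[N-:8].C[C:1](C)=[CH2:4]>>COC(=O)[N:7]1[N:2]=[N:8][CH2:4][C:1]1(C)C`. As drawn, from left to right, this step is a 1,3-dipolar cycloaddition of an azide to an alkene. Partner A is `COC(=O)[N:7]=[N+:2]=[N-:8]`, which bears N2, N7 and N8, and partner B is `[CH2:4]=[C:1](C)C`, which bears C1 and C4.

What can be read from the drawing alone? N7 carries the ester group, C1 carries two methyl groups and C4 is a methylene end. Two bonds form, N7-C1 and N8-C4. N7-N2 drops to a single bond and C1-C4 drops to a single bond, while N2-N8 is drawn double on both sides. The ring of the product has five atoms: N7, N2, N8, C4 and C1.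

How long should the two forming bonds be at the saddle point? The forecaster reasoned that the ester group would make partner A a readier reactant toward an electron-rich alkene. It thought that the two methyl groups on C1 would help electronically, and that they would cost something at C1. N8-C4 was expected to be the shorter bond, since it would form at the unsubstituted methylene end. N7-C1 was expected to be the longer one, because it would join the substituted nitrogen to the disubstituted carbon.

How high should the climb be from the complex of the two partners? The forecaster reasoned that the ester group and the methyl groups would both ease the reaction. It argued that the loss of translational and rotational freedom would add a cost in free energy. Weighing these, it guessed a number for the barrier above that complex.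

What should the saddle point look like? The forecaster pictured bond formation as partly progressed, and it concluded that the transition state would be central.

Now to the calculation, one question at a time. Does anything stand between the two ends of the path? The path has a single stage.

How long are the forming bonds? The optimised saddle point, a ring of five reacting atoms, has N7-C1 measuring 2.25 Å at the transition state: the forecast of 2.30 Å for N7-C1 was 0.05 Å too long, which counts as a hit. The methylene end shows N8-C4 measuring 2.13 Å, and the forecast of 2.10 Å for N8-C4 was 0.03 Å too short, which counts as a hit. The finished ring has N7-C1 measuring 1.49 Å at the product end of the path and N8-C4 measuring 1.47 Å.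

How high is the climb? Here the level is ωB97M-V/def2-TZVP//B3LYP-D3(BJ)/def2-SVP in the gas phase, energies are told in free energy (low modes after Grimme, 1 M) and a barrier is measured from the complex of the two partners, save where something else is named. In the calculation, one set of structures, the saddle point and the minima on both sides as optimised at B3LYP-D3(BJ)/def2-SVP, gives a barrier in free energy (low modes after Grimme, 1 M) above the complex of the two partners in the gas phase of 19.9 kcal/mol at B3LYP-D3(BJ)/def2-SVP, 27.7 kcal/mol at M06-2X/def2-TZVP, 19.7 kcal/mol at PBE0-D3(BJ)/def2-SVP, 23.8 kcal/mol at ωB97X-D/def2-SVP and 25.0 kcal/mol at ωB97M-V/def2-TZVP. The blind forecast of 24.0 kcal/mol for the barrier in free energy (low modes after Grimme, 1 M) above the complex of the two partners at ωB97M-V/def2-TZVP//B3LYP-D3(BJ)/def2-SVP in the gas phase was 1.0 kcal/mol too low, which counts as a hit.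

What does the whole step release or cost? For the step from end to end the calculation arrives at a -22.8 kcal/mol reaction energy at ωB97M-V/def2-TZVP//B3LYP-D3(BJ)/def2-SVP in the gas phase, in free energy (low modes after Grimme, 1 M), between the minima at the two ends of the path.

What does a surrounding continuum do to the barrier? Going from the gas phase to the SMD (solvation model based on density) continuum model of acetonitrile at B3LYP-D3(BJ)/def2-SVP, in electronic energy, moves the barrier, counted from the complex of the two partners, by 0.7 kcal/mol: the two values count as about the same. Going from the gas phase to a conductor-like polarizable continuum model of toluene at B3LYP-D3(BJ)/def2-SVP, in electronic energy, moves the barrier, counted from the complex of the two partners, by 0.1 kcal/mol: the two values count as about the same.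

Which orbitals of the two partners face each other across the narrowest gap? The calculation places the HOMO of partner B at -6.7 eV at B3LYP-D3(BJ)/def2-SVP and the LUMO of partner A at -1.5 eV at B3LYP-D3(BJ)/def2-SVP. The gap from the HOMO of partner B to the LUMO of partner A at B3LYP-D3(BJ)/def2-SVP, 5.2 eV, is smaller than the gap from the HOMO of partner A to the LUMO of partner B at B3LYP-D3(BJ)/def2-SVP, 8.7 eV.

How much charge passes between the partners? By bond order is meant the Wiberg bond order in the IAO basis, by charge the IAO charge, at B3LYP-D3(BJ)/def2-SVP. Partner B has given up 0.17 e of charge at the transition state, and partner A has taken up 0.17 e of charge at the transition state.

How far have the bonds come at the saddle point? The forming bonds show N7-C1 with a bond order of 0.24 at the transition state and N8-C4 with a bond order of 0.37. The bonds already present in the partners show N7-N2 with a bond order of 1.34, N2-N8 with a bond order of 2.13 and C1-C4 with a bond order of 1.53. N7-C1 has covered 26% of the way to its product bond order, and N8-C4 has covered 37% of the way to its product bond order. On average the two forming bonds stand at 31% of their change in bond order, and the structure has a synchronicity of 0.82 at the transition state. The blind forecast that the transition state would be central does not hold: this is an early transition state.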